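Start with what you can read straight off the drawing, the groups on and next to the reacting atoms: `C/[N+:1]([CH2-:9])=[CH:5]/C#N.FC(F)(F)C(F)(F)[CH:2]=[CH2:8]>>C[N:1]1[CH2:9][CH2:8][C@@H:2](C(F)(F)C(F)(F)F)[C@@H:5]1C#N`. As drawn, from left to right, this step is a 1,3-dipolar cycloaddition of an azomethine ylide to an alkene. What does the ylide carry? Its middle atom, N1, bears a methyl group and a formal positive charge. On one side N1 is joined to C9, a methylene end with the formal negative charge. On the other side a double bond joins N1 to C5, and C5 carries one hydrogen and the cyano group. The two ends of this three-atom unit, C9 and C5, are the atoms that react, and you can see that they differ: one has two hydrogens, the other a hydrogen and a cyano group. And the alkene? Its double bond joins C2 and C8. C8 is a methylene end with two hydrogens. C2 carries one hydrogen and the pentafluoroethyl group, whose carbon attached to C2 bears two fluorines and whose outer carbon bears three. Which bonds change? Two bonds form. C5-C2 forms between the carbon with the cyano group and the carbon with the pentafluoroethyl group. C9-C8 forms between the two methylene ends. C2-C8 and N1-C5 each drop to a single bond. What is new in the product? You now have a saturated five-membered ring of N1, C9, C8, C2 and C5, with the methyl group still on N1, and it carries no formal charges. C5 and C2, neighbours in that ring, each keep one hydrogen and their group, and both are drawn as stereocentres. Barriers from the complex of the two partners, in electronic energy, in the gas phase, on geometries optimised at B3LYP-D3(BJ)/def2-SVP. From the separated molecules this step's barrier at B3LYP/def2-SVP reads 1.9 kcal/mol; they first bind to a complex 3.3 kcal/mol below them, and from that complex the barriers here are counted. Keep basis-set superposition in mind: with a double-zeta basis, partners that sit close use each other's basis functions, so the complex and the saddle point both come out a few kcal/mol too low relative to the separated molecules. At B3LYP/def2-SVP this step's barrier is 5.2 kcal/mol, at B3LYP-D3(BJ)/def2-SVP 3.3 kcal/mol: a move by -1.9 kcal/mol. The class's own record, 308 steps computed alike: a median move of -2.1 kcal/mol, eight of ten from -3.2 kcal/mol to -1.3 kcal/mol: this step lies inside that span. What to allow for on a next step of this class computed alike: 1.1 kcal/mol around the barrier at B3LYP/def2-SVP with the class's median added, as in eight of ten or more of these steps. For this step too the sum came within the allowance: 3.1 kcal/mol, 0.2 kcal/mol from its barrier at B3LYP-D3(BJ)/def2-SVP; taken as it is, the barrier at B3LYP/def2-SVP misses that at B3LYP-D3(BJ)/def2-SVP by 1.9 kcal/mol; this step is itself among the 308 steps counted.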